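I read the groups off the drawing before anything else: `c1c(cccc1Cl)[C:5](=[CH2:3])[C@@H](c1ccccn1)c1ccc(O)cc1.[CH2:7][N:8](C)C>>[CH2:3]([C:5]([C@@H](c1ccccn1)c1ccc(O)cc1)c1cccc(c1)Cl)[CH2:7][N:8](C)C`. C3 is the terminal methylene carbon, doubly bonded to C5. C5 bears a chlorophenyl ring and a stereocentre. That stereocentre holds a hydroxyphenyl ring, a pyridine ring and one hydrogen. C7 is the radical carbon, a methylene on N8, and N8 carries two methyl groups. Between the two sides, C3-C7 forms and C3-C5 becomes single. The radical carbon in the product is C5.

What happens here is an attack of a carbon radical on the unsubstituted end of a vinyl arene.

How high is the barrier of this step? In which kind of energy do I quote it? From which zero do I count it? I take these in turn.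

I need a number now: gas-phase electronic energy is meant, measured from the separated molecules, unless noted. Behind the geometries and energies stands a neural network potential named OrbMol v2.

I begin with the bare electronic energy. The computation finds a 3.2 kcal/mol barrier, in electronic energy, above the isolated molecules. The barrier comes from a single initial conformer.

Now I go to free energy. Its low modes are treated after Grimme: each vibration's entropy lies between that of a harmonic oscillator and that of a free rotor, the softer the vibration the closer to the rotor, while zero-point energy and enthalpy stay harmonic. I write down a 17.4 kcal/mol barrier, in free energy (1 atm, 298 K, Grimme's treatment of low modes), above the separated molecules. On the scale of free energy, the barrier from the separated molecules is 14.2 kcal/mol higher than in electronic energy.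

Next, the zero. Two partners offer two of them: the isolated molecules, or the minimum that the two form side by side. Counting from the complex of both partners instead of the separate molecules puts 3.8 kcal/mol on the electronic barrier. I note a 7.0 kcal/mol barrier, in electronic energy, above the complex of the two partners. In free energy I note a 9.9 kcal/mol barrier, in free energy, above the partners' complex.

Where does the step lead? It has a reaction energy of -22.4 kcal/mol, in electronic energy, between the minima at either end (counted from the reactants' complex, not from the separated molecules). The potential was built to copy ωB97M-V with def2-TZVPD. A fit to DFT on related steps raised the energy of the separated reactants by four tenths of a kcal/mol.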